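In `CS[C:8](=[S:1])[O:6][C@@:2]1(C(C)=O)CCCC[CH2:7]1>>CS[C:8]([SH:1])=[O:6].CC(=O)[C:2]1=[CH:7]CCCC1` the bond to be made is H7-S1, and the bonds to be broken are H7-C7 and C2-O6. The step drawn here, read from left to right, is a Chugaev elimination.

The reactant, `CS[C:8](=[S:1])[O:6][C:2]1(C(C)=O)CCCC[CH2:7]1`, is a methyl xanthate of a tertiary alcohol, built on a cyclohexane ring of six carbons. C2 is a ring carbon with no hydrogen: it bears O6, an acetyl group and two ring neighbours, one of which is C7. C7 is a ring methylene, and H7 is one of its two hydrogens. O6 links C2 to C8, the carbon of the xanthate group. C8 carries three atoms: O6 by a single bond, S1 by a double bond, and the sulfur of the methylthio group by a single bond. S1 is terminal and is bonded to C8 alone. The acetyl group on C2 and the methylthio group on C8 stay attached throughout, and no bond within either group changes.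

At the saddle point the reacting atoms S1, H7, C7, C2, O6 and C8 form a ring of six atoms. The step gives two molecules. In `CS[C:8](=[O:6])[SH:1]`, S1 now bears the former H7, C8-S1 drops to a single bond and O6-C8 rises to a double bond, with the methylthio group still on C8. In `CC(=O)[C:2]1=[CH:7]CCCC1`, C7-C2 rises to a double bond within the ring, C2 bears the acetyl group and C7 bears one hydrogen.

On geometries from B3LYP-D3(BJ)/def2-SVP throughout: electronic energies in the gas phase, with barriers from the reactant at its lowest located minimum. The barrier of this step: 31.4 kcal/mol at M06-2X/def2-TZVP; 29.6 kcal/mol at ωB97M-V/def2-TZVP; the move, -1.8 kcal/mol. In its class, 73 steps computed alike, the same change comes to -1.6 kcal/mol in the median and to between -2.0 kcal/mol and -1.1 kcal/mol in eight of ten: this step lies inside that span. In eight of ten or more of these steps the class's median, added to the barrier at M06-2X/def2-TZVP, gave the barrier at ωB97M-V/def2-TZVP to within 0.5 kcal/mol: on a next step of the class computed alike allow for that much. On this step itself 31.4 kcal/mol with the median added gives 29.8 kcal/mol, 0.2 kcal/mol from the 29.6 kcal/mol at ωB97M-V/def2-TZVP: within that allowance; taken as it is, the barrier at M06-2X/def2-TZVP misses that at ωB97M-V/def2-TZVP by 1.8 kcal/mol; this step is itself among the 73 steps counted.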